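`Clc1cccc(/[N:4]=[CH:7]/[CH:3]=[N+:5]=[N-:6])c1`

Which bonds have to be made and broken to get from this open chain to the ring?

The bonds made and broken are read at the labels N4 and N6 in the reaction as drawn: `Clc1cccc(/[N:4]=[CH:7]/[CH:3]=[N+:5]=[N-:6])c1>>Clc1cccc(-[n:4]2[n:6][n:5][cH:3][cH:7]2)c1`. As drawn, from left to right, this step is a ring closure of an alpha-diazoimine to a 1,2,3-triazole.

The one new bond on the product side is N4-N6, and no bond is gone from the reactant. On the left stands an open chain. N4 is the imine nitrogen, double-bonded to C7 and carrying a chlorophenyl ring with its chlorine meta to N4. C7 is joined by a single bond to C3, and C3 carries the diazo group, with N5 in the middle bearing the formal positive charge and N6 at the end bearing the formal negative charge. C7 and C3 each hold one hydrogen. On the right stands a five-membered ring of three nitrogens and two carbons, with no formal charge on any of them. Its atoms run N4, N6, N5, C3, C7. The new bond ties the end of the diazo group to the imine nitrogen. Written with localised bonds, the ring has N4-C7 and C3-N5 each dropping to a single bond and C7-C3 rising to a double bond.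

Electronic energies in the gas phase are used throughout; by reaction energy is meant the difference between the reactant and the product, each at its lowest located minimum; only the level of the energy changes: the geometries are those of B3LYP-D3(BJ)/def2-SVP. From M06-2X/def2-TZVP to ωB97M-V/def2-TZVP this step's reaction energy goes from -19.9 kcal/mol to -22.1 kcal/mol, a shift of -2.2 kcal/mol. Among the 92 steps counted for this class, shifts run from -2.9 kcal/mol to -1.8 kcal/mol in eight cases of ten, with a median of -2.4 kcal/mol; this step is among those counted and lies inside that span. With a further step of this class in hand, the reaction energy at ωB97M-V/def2-TZVP is estimated as the one at M06-2X/def2-TZVP less 2.4 kcal/mol; the margin is 0.6 kcal/mol, as far as that span reaches from the median; the margin tells how well the one level can stand in for the other in this class, not how accurate either is. Worked on this step, -19.9 kcal/mol less 2.4 kcal/mol makes -22.3 kcal/mol; the calculation at ωB97M-V/def2-TZVP has -22.1 kcal/mol, a gap of 0.2 kcal/mol, inside the margin.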